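What can be trusted before any energy is asked for? Only the drawing: `CO/[C:2](=[N:6]\C)[N-:4][N+:7]#[C:1]c1ccccc1>>CO[c:2]1[n:6](C)[c:1](-c2ccccc2)[n:7][n:4]1`. C1 carries the phenyl group and is triply bonded to N7, which bears a formal positive charge. N7 is joined to N4, which bears a formal negative charge. C2 is bonded to N4 and carries the methoxy group, and it has a double bond to N6, which carries the methyl group.

What has to change? One new bond is drawn: C1-N6 forms, and it closes a five-membered ring of C1, N6, C2, N4 and N7. In that ring C1-N7 drops from a triple to a double bond, C2-N6 drops to a single bond and N4-C2 gains double-bond character. The methoxy, methyl and phenyl groups stay on the atoms that held them in the reactant. The step drawn here, read from left to right, is a ring closure of an N-imidoyl nitrile imine to a 4H-1,2,4-triazole.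

The drawing stops there. How high is the barrier to this closure? And does the number belong to the step alone, or does it differ with the level at which it is taken? To ask that fairly, the structures have to stay fixed. The saddle point and the minima on both sides were optimised at B3LYP-D3(BJ)/def2-SVP in the gas phase, and every other level here is a single point on those geometries. Unless something else is named, an energy here is an electronic energy at B3LYP-D3(BJ)/def2-SVP in the gas phase and a barrier is counted from the reactant at its lowest located minimum.

What, then, does each change of level do to the barrier? Take the single point on the same basis set first: with B3LYP-D3(BJ)/def2-SVP as the reference, B3LYP/def2-SVP//B3LYP-D3(BJ)/def2-SVP gives a barrier, counted from the reactant at its lowest located minimum, that is 1.6 kcal/mol higher, in electronic energy in the gas phase. Next the basis set changes: with B3LYP-D3(BJ)/def2-SVP as the reference, B3LYP-D3(BJ)/def2-TZVP//B3LYP-D3(BJ)/def2-SVP moves the barrier, counted from the reactant at its lowest located minimum, by no more than 0.1 kcal/mol, in electronic energy in the gas phase: the two values count as about the same. Then comes a different functional with a different basis set: with B3LYP-D3(BJ)/def2-SVP as the reference, M06-2X/6-31G(d)//B3LYP-D3(BJ)/def2-SVP moves the barrier, counted from the reactant at its lowest located minimum, by no more than 0.7 kcal/mol, in electronic energy in the gas phase: the two values count as about the same.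

Those are differences, and a sceptic also wants the values behind them. What are the barriers themselves? Level after level on the same structures (the saddle point and the minima on both sides, from B3LYP-D3(BJ)/def2-SVP), the barrier in electronic energy above the reactant at its lowest located minimum in the gas phase reads 5.7 kcal/mol at B3LYP-D3(BJ)/def2-SVP, 7.3 kcal/mol at B3LYP/def2-SVP, 5.8 kcal/mol at B3LYP-D3(BJ)/def2-TZVP and 6.4 kcal/mol at M06-2X/6-31G(d).

And what about the product end of the step? The same question applies there, on the same geometries. For the geometry's own level, the calculation finds a -50.5 kcal/mol reaction energy in electronic energy between the reactant and the product, each at its lowest located minimum at B3LYP-D3(BJ)/def2-SVP in the gas phase. The single point on the same basis set carries a -47.8 kcal/mol reaction energy in electronic energy between the reactant and the product, each at its lowest located minimum at B3LYP/def2-SVP//B3LYP-D3(BJ)/def2-SVP in the gas phase. With the basis set changed comes a -48.6 kcal/mol reaction energy in electronic energy between the reactant and the product, each at its lowest located minimum at B3LYP-D3(BJ)/def2-TZVP//B3LYP-D3(BJ)/def2-SVP in the gas phase. The remaining single point brings a -57.7 kcal/mol reaction energy in electronic energy between the reactant and the product, each at its lowest located minimum at M06-2X/6-31G(d)//B3LYP-D3(BJ)/def2-SVP in the gas phase. Outside that comparison, ωB97M-V/def2-TZVP, which benchmarks usually find more accurate, gives this step a reaction energy of -58.2 kcal/mol on the same geometries.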